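In `[CH:5]#[N+:4][S-:3].C1C[C:1](=[O:2])CCO1>>C1C[C:1]2(CCO1)[CH:5]=[N:4][S:3][O:2]2`, two bonds have to be made, C5-C1 and S3-O2, and none is drawn as broken outright. I take the remaining changes one at a time. C5-N4 goes from a triple bond to a double bond. C1-O2 drops to a single bond. In the reactant, N4 carries a formal positive charge and S3 a formal negative one; both charges are gone in the product. The ketone's ring has six members, one of them oxygen. The product keeps that ring and gains a five-membered one. The two rings share C1.

As drawn, from left to right, this step is a 1,3-dipolar cycloaddition of a nitrile sulfide to a carbonyl group.

This way round is one of two ways in which these two partners could add; calculation alone does not settle which way such partners take in an experiment.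

Now my questions. How high is the climb to the saddle point? Is that height one number, or does it move with the kind of energy, the level and the medium?

I fix my convention: unless the sentence names something else, read every energy as electronic energy at ωB97M-V/def2-TZVP on geometries from B3LYP-D3(BJ)/def2-SVP in the gas phase and every barrier as measured from the separated molecules. My starting value is a 20.5 kcal/mol barrier at ωB97M-V/def2-TZVP//B3LYP-D3(BJ)/def2-SVP in the gas phase, in electronic energy, above the separated molecules.

Now I go through the kinds of energy. Zero-point energy comes in here, and the calculation gives a 21.9 kcal/mol barrier at ωB97M-V/def2-TZVP//B3LYP-D3(BJ)/def2-SVP in the gas phase, in electronic energy with zero-point energy, above the separated molecules. I note the shift as well: at B3LYP-D3(BJ)/def2-SVP in the gas phase, electronic energy with zero-point energy in place of electronic energy raises the barrier, counted from the separated molecules, by 1.4 kcal/mol. Enthalpy is my next stop, with a 20.9 kcal/mol barrier at ωB97M-V/def2-TZVP//B3LYP-D3(BJ)/def2-SVP in the gas phase, in enthalpy, above the separated molecules. Its shift needs a line too: at B3LYP-D3(BJ)/def2-SVP in the gas phase, enthalpy in place of electronic energy moves the barrier, counted from the separated molecules, by 0.4 kcal/mol: the two values count as about the same.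

The free energy of activation is the Gibbs energy of the saddle point minus that of the separated molecules.

I begin with the harmonic treatment, which yields a 33.2 kcal/mol barrier at ωB97M-V/def2-TZVP//B3LYP-D3(BJ)/def2-SVP in the gas phase, in free energy (harmonic, 1 atm), above the separated molecules. I switch the standard state and get a 31.3 kcal/mol barrier at ωB97M-V/def2-TZVP//B3LYP-D3(BJ)/def2-SVP in the gas phase, in free energy (harmonic, 1 M), above the separated molecules. I go back and treat the low modes after Grimme, which yields a 33.5 kcal/mol barrier at ωB97M-V/def2-TZVP//B3LYP-D3(BJ)/def2-SVP in the gas phase, in free energy (low modes after Grimme, 1 atm), above the separated molecules. I switch the standard state once again and arrive at a 31.6 kcal/mol barrier at ωB97M-V/def2-TZVP//B3LYP-D3(BJ)/def2-SVP in the gas phase, in free energy (low modes after Grimme, 1 M), above the separated molecules. Here is the matching shift: at B3LYP-D3(BJ)/def2-SVP in the gas phase, free energy (low modes after Grimme, 1 M) in place of electronic energy raises the barrier, counted from the separated molecules, by 11.1 kcal/mol.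

Now I keep the geometries and change the level. The barrier in electronic energy above the separated molecules in the gas phase, always with the saddle point and the minima on both sides as optimised at B3LYP-D3(BJ)/def2-SVP, comes to 15.7 kcal/mol at B3LYP-D3(BJ)/def2-SVP, 18.1 kcal/mol at B3LYP-D3(BJ)/def2-TZVP, 14.6 kcal/mol at PBE0-D3(BJ)/def2-SVP, 21.4 kcal/mol at ωB97X-D/6-311+G(d,p) and 20.5 kcal/mol at ωB97M-V/def2-TZVP. I take the shifts one by one. Keeping the functional, set against B3LYP-D3(BJ)/def2-SVP, B3LYP-D3(BJ)/def2-TZVP//B3LYP-D3(BJ)/def2-SVP raises the barrier, counted from the separated molecules, by 2.4 kcal/mol; both barriers are in electronic energy in the gas phase. Keeping the basis set, set against B3LYP-D3(BJ)/def2-SVP, PBE0-D3(BJ)/def2-SVP//B3LYP-D3(BJ)/def2-SVP lowers the barrier, counted from the separated molecules, by 1.1 kcal/mol; both barriers are in electronic energy in the gas phase. Changing both, set against B3LYP-D3(BJ)/def2-SVP, ωB97X-D/6-311+G(d,p)//B3LYP-D3(BJ)/def2-SVP raises the barrier, counted from the separated molecules, by 5.7 kcal/mol; both barriers are in electronic energy in the gas phase.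

The medium is my last variable. The barrier, counted from the separated molecules, rises by 3.7 kcal/mol on the way from the gas phase into a conductor-like polarizable continuum model of acetonitrile, at B3LYP-D3(BJ)/def2-SVP, in electronic energy. With the second model of that solvent, the barrier, counted from the separated molecules, rises by 4.0 kcal/mol on the way from the gas phase into the SMD (solvation model based on density) continuum model of acetonitrile, at B3LYP-D3(BJ)/def2-SVP, in electronic energy. For the other solvent, the barrier, counted from the separated molecules, rises by 2.0 kcal/mol on the way from the gas phase into a conductor-like polarizable continuum model of toluene, at B3LYP-D3(BJ)/def2-SVP, in electronic energy. With its second model, the barrier, counted from the separated molecules, rises by 2.6 kcal/mol on the way from the gas phase into the SMD (solvation model based on density) continuum model of toluene, at B3LYP-D3(BJ)/def2-SVP, in electronic energy.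

Where does the step lead?

The path has a reaction energy of -8.2 kcal/mol at B3LYP-D3(BJ)/def2-SVP in the gas phase, in electronic energy, between the minima at the two ends of the path.

The path has a reaction energy of -21.0 kcal/mol at ωB97M-V/def2-TZVP//B3LYP-D3(BJ)/def2-SVP in the gas phase, in electronic energy, between the minima at the two ends of the path.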